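The forecaster could see the two drawn molecules, the product, the list of bonds that change and the level at which the answer was wanted; it could see no energy, no optimised length and no bond order. The drawn reaction is `Cl[C:5]#[N+:3][O-:1].CO/[CH:8]=[CH:4]\C>>CO[C@@H:8]1[O:1][N:3]=[C:5](Cl)[C@@H:4]1C`. In naming the two reacting molecules, partner A is `[O-:1][N+:3]#[C:5]Cl`, which bears O1, N3 and C5, and partner B is `C/[CH:4]=[CH:8]\OC`, which bears C4 and C8. The product `CO[C@@H:8]1[O:1][N:3]=[C:5](Cl)[C@@H:4]1C` contains a ring of five atoms, made of O1, N3, C5, C4 and C8. Two new bonds are needed for it: C5-C4 forms, and O1-C8 forms. The chlorine atom stays on C5, the methyl group on C4 and the methoxy group on C8.

From these structures the forecaster reasoned that the methoxy group would push electron density toward C4. It thought that the chlorine atom on C5 should make that carbon a readier taker of electrons. The forecaster pictured both new bonds being made in one event, and it expected the carbon-carbon contact to be the tighter of the two at the saddle point. It argued that the methoxy oxygen could steady any charge gathering on C8, so that the closure by O1 might wait. On the height of the barrier, the forecaster judged that the pairing of the two molecules should place it toward the lower end of what it thought usual for additions of this kind. The forecaster also assumed that making two single bonds and a ring would release much energy, so that the saddle point should come while both new bonds were still long.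

The geometry of the saddle point is the place to start. The reacting atoms form a ring of five atoms there, and the structure has a single imaginary frequency of 311i cm-1. The optimised saddle point places C5-C4 at 2.31 Å at the transition state. For the carbon-carbon distance, the forecast of 2.20 Å for C5-C4 was 0.11 Å too short, which counts as a hit. The second contact appears as O1-C8 at 2.67 Å. The forecast of 2.50 Å for O1-C8 was 0.17 Å too short. For reference, the path ends with C5-C4 at 1.51 Å at the product end of the path and O1-C8 at 1.44 Å.

How the motion at the saddle point is shared between the two contacts is a separate question. In the calculation, C5-C4 makes up 75% of the stretching of the two forming bonds in the imaginary mode, and O1-C8 makes up 25% of the stretching of the two forming bonds in the imaginary mode. Regarding the course of the path, the path has a single stage, and along the path C5-C4 changes before O1-C8.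

The energies need a convention: unless something else is named, an energy here is an electronic energy at ωB97M-V/def2-TZVP on geometries from B3LYP-D3(BJ)/def2-SVP in the gas phase, and a barrier is counted from the separated molecules. At the level of the geometries themselves the analysis can be split into parts. Bringing the first molecule into shape takes 12.0 kcal/mol of electronic energy to distort partner A into its transition-state shape at B3LYP-D3(BJ)/def2-SVP in the gas phase. The other molecule needs 2.8 kcal/mol of electronic energy to distort partner B into its transition-state shape at B3LYP-D3(BJ)/def2-SVP in the gas phase. Against these stands an electronic interaction energy of -14.3 kcal/mol between the two distorted partners at the transition state at B3LYP-D3(BJ)/def2-SVP in the gas phase. As the bookkeeping of these terms, the 12.0 kcal/mol of electronic energy to distort partner A, the 2.8 kcal/mol of electronic energy to distort partner B and the electronic interaction energy of -14.3 kcal/mol between them add up to the barrier of 0.5 kcal/mol in electronic energy above the separated molecules at B3LYP-D3(BJ)/def2-SVP in the gas phase. The overall change from the two molecules to the ring is a reaction energy in electronic energy between the separate, relaxed molecules of the two sides at ωB97M-V/def2-TZVP//B3LYP-D3(BJ)/def2-SVP in the gas phase that comes to -66.7 kcal/mol. With the energies refined on the same geometries, the calculation arrives at a barrier of 6.8 kcal/mol in electronic energy above the separated molecules at ωB97M-V/def2-TZVP//B3LYP-D3(BJ)/def2-SVP in the gas phase. On this quantity, the blind forecast of 11.0 kcal/mol for the barrier in electronic energy above the separated molecules at ωB97M-V/def2-TZVP//B3LYP-D3(BJ)/def2-SVP in the gas phase was 4.2 kcal/mol too high.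

What remains is the electronic state of the saddle point, and here a note on definitions is due: the charges are IAO charges and the bond orders are of Wiberg's kind, in the IAO basis, at B3LYP-D3(BJ)/def2-SVP. Between the two molecules charge has moved: partner A has taken up 0.14 e of charge at the transition state. The new contacts appear as C5-C4 with a bond order of 0.23 at the transition state and O1-C8 with a bond order of 0.12. Among the bonds already present, the analysis has C5-N3 with a bond order of 2.09, C4-C8 with a bond order of 1.60 and O1-N3 with a bond order of 1.39. Expressed as progress, C5-C4 stands at 23% of its change in bond order, and O1-C8 stands at 13% of its change in bond order. For the pair as a whole, the two forming bonds have made 18% of their change in bond order on average. As to the position of the saddle point along the path, the blind forecast that the transition state would be early holds: the transition state is early.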